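On one side stands `C1CC(/[CH:2]=[S+:8]/[O-:5])C1`. C2 carries a cyclobutane ring and one hydrogen, and it is joined by a double bond to S8. S8 bears the formal positive charge and is bonded in turn to O5, which bears the formal negative charge. On the other side stands `FC(F)(F)[C:1]#[C:9]C(F)(F)F`. C1 and C9 are joined by a triple bond, and each of the two carries a trifluoromethyl group, so the two ends of the alkyne bear the same group.

The reaction as drawn is `C1CC(/[CH:2]=[S+:8]/[O-:5])C1.FC(F)(F)[C:1]#[C:9]C(F)(F)F>>FC(F)(F)[C:1]1=[C:9](C(F)(F)F)[O:5][S:8][C@@H:2]1C1CCC1`.

As drawn, from left to right, this step is a 1,3-dipolar cycloaddition of a sulfine (a thiocarbonyl oxide) to an alkyne.

Reading the two sides against each other gives the bonds. Two bonds form: C2-C1 and O5-C9. C2-S8 drops to a single bond, and C1-C9, a triple bond on the left, is a double bond on the right. The product holds a ring of five atoms, made up of C1, C9, O5, S8 and C2. C2 keeps its hydrogen and its cyclobutane ring, and the trifluoromethyl groups stay on C1 and C9.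

What the drawings leave open is the path between the two sides. Where along it does the transition state lie, and how high does it stand? The level is B3LYP-D3(BJ)/def2-SVP in the gas phase and the energies are given in electronic energy, unless something else is named; a barrier is counted from the complex of the two partners. By bond order is meant the Wiberg bond order in the IAO basis, by charge the IAO charge.

The atoms to look at are the two pairs that end up bonded, C2 with C1 and O5 with C9. Their distances and bond orders say where these atoms stand. 26% into the stretch of the path in which the bonds change, the electronic energy at B3LYP-D3(BJ)/def2-SVP in the gas phase stands at 9.3 kcal/mol above the complex of the two partners; C2-C1 is 2.56 Å long (bond order 0.13), O5-C9 is 2.21 Å long (0.18).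

Next comes the saddle point itself. The transition state lies at 41% of the stretch of the path in which the bonds change. Judged by how far the bond changes have come, the transition state is early. For its height, the calculation finds a barrier in electronic energy above the complex of the two partners at B3LYP-D3(BJ)/def2-SVP in the gas phase that comes to 10.9 kcal/mol. Beside it stands a barrier in electronic energy above the complex of the two partners at ωB97M-V/def2-TZVP//B3LYP-D3(BJ)/def2-SVP in the gas phase that comes to 17.8 kcal/mol.

Two new bonds are in play at that saddle point. Which of them has come further there? At the transition state, O5-C9 and C2-C1 are about equally far along.

And over the whole stretch, at which point does each new bond reach the middle of its change? O5-C9 reaches half of its change at 54% of the stretch of the path in which the bonds change, and C2-C1 reaches half of its change at 56% of that stretch.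

How many stages does the path pass through on its way across? The path has a single stage.

The same two pairs of atoms are worth reading once more, now on the other side of the barrier. 97% into the stretch of the path in which the bonds change, the electronic energy at B3LYP-D3(BJ)/def2-SVP in the gas phase stands at 36.2 kcal/mol below the complex of the two partners; C2-C1 is 1.65 Å long (bond order 0.94), O5-C9 is 1.37 Å long (1.05).

At 97% of that stretch the path is not yet at its end: the energy there lies 29.2 kcal/mol above the minimum at the product end of the path. The step has a -65.4 kcal/mol reaction energy in electronic energy between the minima at the two ends of the path at B3LYP-D3(BJ)/def2-SVP in the gas phase. Oxidised sulfur needs a larger basis than def2-SVP. On the same geometries the more reliable ωB97M-V/def2-TZVP gives this step a reaction energy of -56.2 kcal/mol.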